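`C#[C:6][NH:8][C:1](O)=[O:2]`

Question: what does exchanging the hydroxy group on C1 for an amino group do to the barrier of the shift of the ethynyl group from N8 to O2?

Both reactions can be read off the drawn structures. The hydroxy member is `C#[C:6][NH:8][C:1](O)=[O:2]>>[H]/[N:8]=[C:1](\O)[O:2][C:6]#C` and the amino member is `C#[C:6][NH:8][C:1](N)=[O:2]>>[H]/[N:8]=[C:1](\N)[O:2][C:6]#C`. In each reactant C1 carries three groups: the nitrogen N8, the carbonyl oxygen O2 and the group that varies. N8 bears a hydrogen and the alkyne carbon C6. In the step N8-C6 breaks and C6-O2 forms. The reacting atoms C6, N8, C1 and O2 form a ring of four atoms at the transition state. The varied group sits on C1, an atom that neither gains nor loses a bond as drawn. C1 is the direct neighbour of both N8 and O2.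

The forecaster pictured the migrating carbon as carrying its electron pair along, and it reasoned that the unit of N8, C1 and O2 would then take up positive charge at the saddle point. A lone-pair donor on C1 should stabilise that charge. The forecaster judged the amino group to be the stronger donor of the two. It reasoned that the amino group would also stabilise the reactant, so that part of the advantage should cancel. The forecaster expected the demand for donation to be greater at the saddle point than in the reactant. The amino member was expected to have the lower barrier, with a gap that should stay limited.

For the energies, what follows is electronic energy at ωB97M-V/def2-TZVP on geometries from B3LYP-D3(BJ)/def2-SVP in the gas phase wherever nothing else is named, with each barrier counted from the minimum at the reactant end of the path. On the order of the two members, the blind forecast that the amino member would have the lower barrier holds: the barrier in electronic energy above the minimum at the reactant end of the path at ωB97M-V/def2-TZVP//B3LYP-D3(BJ)/def2-SVP in the gas phase for the amino member, 64.8 kcal/mol, is lower than that for the hydroxy member, 73.2 kcal/mol. The barrier in electronic energy above the minimum at the reactant end of the path at ωB97M-V/def2-TZVP//B3LYP-D3(BJ)/def2-SVP in the gas phase of the hydroxy member lies 8.4 kcal/mol above that of the amino member. The blind forecast of 3.0 kcal/mol for the gap by which the amino member would lie below the other, both barriers taken in electronic energy above the minimum at the reactant end of the path at ωB97M-V/def2-TZVP//B3LYP-D3(BJ)/def2-SVP in the gas phase, came out 5.4 kcal/mol too small.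

Now the two transition states, for which by bond order is meant the Wiberg bond order in the IAO basis, by charge the IAO charge, at B3LYP-D3(BJ)/def2-SVP. The bonds to ask about are C6-O2 and N8-C6. In the calculation, at the transition state of the hydroxy member, C6-O2 is further along than N8-C6. Likewise, C6-O2 is further along than N8-C6 at the transition state of the amino member. As to the place of the saddle point on the path, the transition state is central in both members. Set side by side, the two members are about the same in the share of its change in bond order that C6-O2 has made, the share of its change in bond order that N8-C6 has made, the charge on C6 and the charge on O2, all at the transition state. The nitrogen is the reacting atom left to look at: the charge on N8 at the transition state of the hydroxy member, -0.37 e, is more positive than that at the transition state of the amino member, -0.40 e. At the product end, the reaction energy in electronic energy between the minima at the two ends of the path at ωB97M-V/def2-TZVP//B3LYP-D3(BJ)/def2-SVP in the gas phase for the amino member, 27.4 kcal/mol, is lower than that for the hydroxy member, 32.1 kcal/mol. The geometry's own level remains, where the hydroxy member has a barrier of 74.8 kcal/mol in electronic energy above the minimum at the reactant end of the path at B3LYP-D3(BJ)/def2-SVP in the gas phase for the hydroxy member. The amino member has a barrier of 66.0 kcal/mol in electronic energy above the minimum at the reactant end of the path at B3LYP-D3(BJ)/def2-SVP in the gas phase for the amino member.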